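We start at the reactant end of the path, with the molecule exactly as it is drawn on the left of the board: `C[S@:8]([CH2:5][C:9](Cl)=[CH2:3])=[N:7]C(=O)c1ccc(C#N)cc1>>C[S:8][N:7](C(=O)c1ccc(C#N)cc1)[CH2:3][C:9](Cl)=[CH2:5]`. The step drawn here, read from left to right, is a [2,3] rearrangement of an allyl sulfilimine to an N-allyl sulfenamide.

Let us read the left side slowly. S8 carries three things: a methyl group, the methylene carbon C5, and a double bond to N7. From C5 the chain runs to C9, which bears the chlorine and is doubly bonded to the terminal methylene carbon C3. N7 carries a carbonyl group attached to a benzene ring, and that ring bears a cyano group. Now the right side. N7 has three single bonds, to sulfur, to the carbonyl carbon and to C3. Sulfur keeps its methyl group and its link to nitrogen. C3 is now the methylene carbon on nitrogen, C5 is now the terminal methylene carbon, and the chlorine remains on C9.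

So the drawing tells us what has to happen. C3-N7 forms. C5-S8 breaks. C9-C5 rises to a double bond, and C3-C9 drops to a single bond. The carbonyl group, the ring and the cyano group stay as drawn on both sides.

Two conventions go on the board: unless something else is named, barriers are counted from the minimum at the reactant end of the path and given in electronic energy, in the gas phase, at B3LYP-D3(BJ)/def2-SVP. Alongside that, the bond orders are of Wiberg's kind, in the IAO basis and the charges are IAO charges.

We keep our eyes on the two bonds that are drawn as forming and breaking, C3-N7 and C5-S8: 26% of the way along the stretch of the path in which the bonds change, the electronic energy at B3LYP-D3(BJ)/def2-SVP in the gas phase lies 8.9 kcal/mol above the minimum at the reactant end of the path; C3-N7 measures 2.52 Å (bond order 0.13), C5-S8 measures 2.20 Å (0.59).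

Where does the transition state lie on this stretch? The transition state is reached at 45% of the stretch of the path in which the bonds change.

How high is it? The calculation finds an 11.2 kcal/mol barrier at B3LYP-D3(BJ)/def2-SVP in the gas phase, in electronic energy, above the minimum at the reactant end of the path, next to a 22.0 kcal/mol barrier at ωB97M-V/def2-TZVP//B3LYP-D3(BJ)/def2-SVP in the gas phase, in electronic energy, above the minimum at the reactant end of the path.

What has happened to the bond orders of C3-N7 and C5-S8 at that saddle point? The two forming and breaking bonds have made 40% of their change in bond order at the transition state, on average: by that measure (under 40% early, over 60% late) it is central; where it lies on the way, in per cent of the stretch, is another measure.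

Do C3-N7 and C5-S8 change together, or one after the other? Along the path C3-N7 lags behind C5-S8. Along the path the bonds change in one stage.

Which of the two has come further at the transition state? C5-S8 is further along than C3-N7 at the transition state.

And where does each of them reach half of its change? C5-S8 reaches half of its change at 43% of the stretch of the path in which the bonds change, while C3-N7 reaches half of its change at 63% of that stretch.

We go on along the stretch and look once more at C3-N7 and C5-S8.

76% of the way along the stretch of the path in which the bonds change, the electronic energy at B3LYP-D3(BJ)/def2-SVP in the gas phase lies 2.8 kcal/mol above the minimum at the reactant end of the path; C3-N7 measures 1.82 Å (bond order 0.70), C5-S8 measures 2.69 Å (0.14).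

The path goes on beyond the point at 76% of that stretch: the energy there is still 27.5 kcal/mol above the minimum at the product end of the path. The step as a whole comes out with a reaction energy of -24.7 kcal/mol at B3LYP-D3(BJ)/def2-SVP in the gas phase, in electronic energy, between the minima at the two ends of the path. A basis as small as def2-SVP describes oxidised sulfur poorly. With the geometries unchanged, a better level, ωB97M-V/def2-TZVP, gives this step a reaction energy of -18.9 kcal/mol.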